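`C/[N:7]=[N+:2](\C)[N-:3]C1CC1.N#C[C:1]#[C:4]C#N`

Let us start with the ring of five atoms in which the bonds change: N7, N2, N3, C4 and C1. We write the reaction out on the board as `C/[N:7]=[N+:2](\C)[N-:3]C1CC1.N#C[C:1]#[C:4]C#N>>C[N:7]1[N:2](C)[N:3](C2CC2)[C:4](C#N)=[C:1]1C#N`. As drawn, from left to right, this step is a 1,3-dipolar cycloaddition of an azimine to an alkyne.

On the left we have a chain of three nitrogens, N7, N2 and N3. N2 carries the formal positive charge and a methyl group, N3 carries the formal negative charge and a cyclopropyl group, and N7 carries a methyl group and is drawn double to N2. The partner has C1 and C4 joined by a triple bond, and each of them bears a cyano group, so the two ends of the alkyne are alike as drawn. Two bonds form, N7-C1 and N3-C4, and they close the ring. On the right, N7-N2 is drawn single, C1-C4 is drawn double, and the formal charges are gone. The two ends of the chain differ, with a methyl group on N7 and a cyclopropyl group on N3. That leaves us with open matters: how high the climb is, where the saddle point lies on the way, and in what order the two new bonds change. We take them as we reach them.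

Two conventions for what comes. Here the level is B3LYP-D3(BJ)/def2-SVP in the gas phase, energies are told in electronic energy and a barrier is measured from the complex of the two partners, save where something else is named. By bond order is meant the Wiberg bond order in the IAO basis, by charge the IAO charge.

Now we keep our eyes on N7 and C1, and on N3 and C4. 1% of the way along the stretch of the path in which the bonds change, the electronic energy at B3LYP-D3(BJ)/def2-SVP in the gas phase lies 4.1 kcal/mol above the complex of the two partners; N7-C1 measures 2.50 Å (bond order 0.10), N3-C4 measures 2.72 Å (0.06).

Where on this stretch does the saddle point lie? The transition state comes at 42% of the stretch of the path in which the bonds change. The computed climb to it is a 10.0 kcal/mol barrier at B3LYP-D3(BJ)/def2-SVP in the gas phase, in electronic energy, above the complex of the two partners. Beside it we place a 10.2 kcal/mol barrier at ωB97M-V/def2-TZVP//B3LYP-D3(BJ)/def2-SVP in the gas phase, in electronic energy, above the complex of the two partners.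

How far have the bond changes come at that point? Judged by how far the bond changes have come at the transition state, 29% on average (under 40% early, over 60% late), the transition state is early; the per cent of the stretch says where it lies on the way, which is another measure. Which of the two new bonds has come further there? N7-C1 is further along than N3-C4 at the transition state.

Do N7-C1 and N3-C4 change together or one after the other? Along the path N3-C4 lags behind N7-C1. At what point of the stretch is each of them half changed? N7-C1 is half changed at 48% of the stretch of the path in which the bonds change, and N3-C4 is half changed at 72% of that stretch. The path runs in one stage.

We look once more at N7-C1 and N3-C4. 50% of the way along the stretch of the path in which the bonds change, the electronic energy at B3LYP-D3(BJ)/def2-SVP in the gas phase lies 9.1 kcal/mol above the complex of the two partners; N7-C1 measures 1.82 Å (bond order 0.58), N3-C4 measures 2.33 Å (0.28).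

Next, at 50% of that stretch the path is not yet at its end: the energy there lies 56.7 kcal/mol above the minimum at the product end of the path. The calculation gives a reaction energy of -47.6 kcal/mol at B3LYP-D3(BJ)/def2-SVP in the gas phase, in electronic energy, between the minima at the two ends of the path.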